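In `O=[C:7]=[CH2:2].CC(C)(C)OC[CH:3]=[O:9]>>CC(C)(C)OC[C@H:3]1[CH2:2][C:7](=O)[O:9]1` the bonds to be made are C2-C3 and C7-O9. As drawn, from left to right, this step is a [2+2] cycloaddition of a ketene with a carbonyl compound to a beta-lactone.

One partner is ketene itself. C2 is its methylene end, double-bonded to C7, and C7 also carries a doubly bonded oxygen. The other partner is an aldehyde: C3 bears one hydrogen and is double-bonded to O9, and its third bond goes to a methylene group that leads through an ether oxygen to a tert-butyl group. No bond is drawn as broken outright. C2-C7 drops to a single bond, and C3-O9 drops to a single bond. The new C2-C3 bond joins the methylene end of the ketene to the aldehyde carbon, and the new C7-O9 bond joins the central carbon of the ketene to the aldehyde oxygen. The product has a four-membered ring. Its members are C3, C2, C7 and O9. In the product C2 is a ring methylene group, C7 carries its oxygen as a carbonyl outside the ring, and C3 holds a hydrogen and the side chain with the ether. C3 has four different substituents and is drawn as one of its two mirror forms.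

Both levels are run on one set of geometries, from B3LYP-D3(BJ)/def2-SVP; reaction energies are differences between the separate, relaxed molecules of the two sides; the comparison is of electronic energies in the gas phase. This step's reaction energy reads -32.0 kcal/mol at M06-2X/def2-TZVP and -33.2 kcal/mol at ωB97M-V/def2-TZVP; the shift is -1.2 kcal/mol. For this class (383 counted steps), the same change of level shifts the reaction energy by -1.7 kcal/mol in the median, by -2.2 kcal/mol to -1.2 kcal/mol in eight of ten; among those counted, this step lies at the upper end of that span. With a further step of this class in hand, the class's rule gives its reaction energy at ωB97M-V/def2-TZVP as the one at M06-2X/def2-TZVP less 1.7 kcal/mol; the margin is 0.5 kcal/mol, as far as that span reaches from the median; such a margin covers the move from one level to the other and says nothing of the error left at the second. Applied to this step, the rule turns -32.0 kcal/mol into -33.7 kcal/mol (less 1.7 kcal/mol); the calculation at ωB97M-V/def2-TZVP has -33.2 kcal/mol, 0.5 kcal/mol away, inside the margin.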